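Let us put the step on the board and read the groups around the reacting atoms: `[CH2:4]=[N+:8]=[N-:9].CS[C:5]1=[CH:1]C(=O)C=CC1=O>>CS[C@@:5]12C(=O)C=CC(=O)[C@@H:1]1[N:9]=[N:8][CH2:4]2`. In the ring partner, `CS[C:5]1=[CH:1]C(=O)C=CC1=O`, C5 carries the methylthio group and has a ring carbonyl as its neighbour on one side. C1 carries one hydrogen and has the other ring carbonyl as its neighbour. The two atoms are joined by the ring double bond C5-C1. In `[CH2:4]=[N+:8]=[N-:9]` we have a methylene end, C4, bonded to N8, which bears the formal positive charge, and N8 is bonded to the terminal N9, which bears the formal negative charge.

Now we connect the ends. C4-C5 forms as a new bond, and N9-C1 forms as a new bond. C5-C1 drops to a single bond, and C4-N8 drops to a single bond. The atoms C1, C5, C4, N8 and N9 close a five-membered ring, fused to the six-membered ring at C1 and C5.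

The step drawn here, read from left to right, is a 1,3-dipolar cycloaddition of a diazo compound to an alkene.

So what do we want to know? How high is the saddle point between these two ends? Above what do we count that height? And how far does the number move when we keep the geometries and change the method, or surround the molecules with a continuum?

We fix our footing now: what follows is electronic energy at ωB97M-V/def2-TZVP on geometries from B3LYP-D3(BJ)/def2-SVP in the gas phase, with each barrier counted from the separated molecules, wherever nothing else is named. For the height of the saddle point, the calculation finds a 15.3 kcal/mol barrier in electronic energy above the separated molecules at ωB97M-V/def2-TZVP//B3LYP-D3(BJ)/def2-SVP in the gas phase.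

The two partners also form a complex at the reactant end of the path, and that minimum is a starting point of its own. Counted from there, we write down a 20.4 kcal/mol barrier in electronic energy above the complex of the two partners at ωB97M-V/def2-TZVP//B3LYP-D3(BJ)/def2-SVP in the gas phase. How far apart do the two starting points lie? Counted from the complex of the two partners the barrier in electronic energy at B3LYP-D3(BJ)/def2-SVP in the gas phase is 7.2 kcal/mol higher than counted from the separated molecules. The depth of the complex is no sharp number here: in a double-zeta basis close partners borrow each other's basis functions, and that lowers both the complex and the transition state by a few kcal/mol against the separated molecules.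

Let us turn to the method and leave the structures untouched. On the geometries optimised at B3LYP-D3(BJ)/def2-SVP, the saddle point's and those of the minima on both sides, the barrier in electronic energy above the separated molecules in the gas phase comes to 12.9 kcal/mol at B3LYP-D3(BJ)/def2-SVP, 10.7 kcal/mol at B3LYP-D3(BJ)/6-31G(d), 17.5 kcal/mol at M06-2X/def2-TZVP, 18.4 kcal/mol at ωB97X-D/def2-TZVP and 15.3 kcal/mol at ωB97M-V/def2-TZVP.

We can take the shifts one at a time. Starting from the geometry's own method, set against B3LYP-D3(BJ)/def2-SVP, B3LYP-D3(BJ)/6-31G(d)//B3LYP-D3(BJ)/def2-SVP lowers the barrier, counted from the separated molecules, by 2.2 kcal/mol; both barriers are in electronic energy in the gas phase. Next on the board, set against B3LYP-D3(BJ)/def2-SVP, M06-2X/def2-TZVP//B3LYP-D3(BJ)/def2-SVP raises the barrier, counted from the separated molecules, by 4.6 kcal/mol; both barriers are in electronic energy in the gas phase. The last entry in this column: set against B3LYP-D3(BJ)/def2-SVP, ωB97X-D/def2-TZVP//B3LYP-D3(BJ)/def2-SVP raises the barrier, counted from the separated molecules, by 5.5 kcal/mol; both barriers are in electronic energy in the gas phase.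

Two solvents remain, each in two continuum models. With the first solvent, the barrier, counted from the separated molecules, falls by 1.9 kcal/mol on the way from the gas phase into a conductor-like polarizable continuum model of acetonitrile, at B3LYP-D3(BJ)/def2-SVP, in electronic energy. Its second model gives a further entry: the barrier, counted from the separated molecules, falls by 2.3 kcal/mol on the way from the gas phase into the SMD (solvation model based on density) continuum model of acetonitrile, at B3LYP-D3(BJ)/def2-SVP, in electronic energy. Turning to the other solvent, the barrier, counted from the separated molecules, moves by 0.9 kcal/mol on the way from the gas phase into a conductor-like polarizable continuum model of toluene, at B3LYP-D3(BJ)/def2-SVP, in electronic energy: the two values count as about the same. For its second model, the barrier, counted from the separated molecules, moves by 0.8 kcal/mol on the way from the gas phase into the SMD (solvation model based on density) continuum model of toluene, at B3LYP-D3(BJ)/def2-SVP, in electronic energy: the two values count as about the same.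

Where does the step lead, once the new ring is closed? The step has a reaction energy that comes to -20.3 kcal/mol in electronic energy between the minima at the two ends of the path at ωB97M-V/def2-TZVP//B3LYP-D3(BJ)/def2-SVP in the gas phase. It also has a reaction energy that comes to -10.6 kcal/mol in electronic energy between the minima at the two ends of the path at B3LYP-D3(BJ)/def2-SVP in the gas phase.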